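What changes in `C[SiH:4](C)[O:9]/[CH:8]=[CH:5]\[CH:3]=[N:2]\C(F)F>>C[SiH:4](C)[N:2](C(F)F)/[CH:3]=[CH:5]\[CH:8]=[O:9]`, and how high is the barrier of this step? N2-Si4 has to be made and O9-Si4 has to be broken. The step drawn here, read from left to right, is a 1,5-shift of a silyl group from oxygen to nitrogen. The reactant is an open chain running O9, C8, C5, C3, N2, with double bonds at C5-C8 and N2-C3. The drawing places O9 and C3 cis across C5-C8. Si4 stands on O9 and carries two methyl groups and one hydrogen. N2, the imine nitrogen, carries the difluoromethyl group, and C3, C5 and C8 each carry one hydrogen. The drawn double bonds shift along the chain: N2-C3 drops to a single bond, C5-C8 drops to a single bond, C3-C5 rises to a double bond and C8-O9 rises to a double bond. In the product N2 has three single bonds, to Si4, C3 and the difluoromethyl group, and O9, bonded to C8 alone, is the oxygen of an aldehyde. Electronic energies in the gas phase, barriers from the reactant at its lowest located minimum; both levels on geometries from B3LYP-D3(BJ)/def2-SVP. From B3LYP/def2-SVP to B3LYP-D3(BJ)/def2-SVP this step's barrier goes from 7.5 kcal/mol to 6.1 kcal/mol: by -1.4 kcal/mol. In its class, 64 steps computed alike, the same change comes to -1.5 kcal/mol in the median and to between -4.2 kcal/mol and -0.7 kcal/mol in eight of ten: this step lies inside that span. The class moves by -1.5 kcal/mol in the median, by less than its allowance; on a single step the median may help or not; for a next step computed alike expect the barrier at B3LYP-D3(BJ)/def2-SVP within 2.7 kcal/mol of its barrier at B3LYP/def2-SVP plus the class's median: the sum lay that near in eight of ten or more of the steps counted. With nothing added this step's barriers at B3LYP/def2-SVP and at B3LYP-D3(BJ)/def2-SVP lie 1.4 kcal/mol apart; the class's median added gives a sum of 6.0 kcal/mol, 0.1 kcal/mol away: within the allowance. This step is one of the 64 steps counted.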